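`FC(F)[C:9]#[N+:6][S-:3].CC[C:1](C1CC1)=[O:2]`

Two bonds have to be made, C9-C1 and S3-O2, in the reaction drawn as `FC(F)[C:9]#[N+:6][S-:3].CC[C:1](C1CC1)=[O:2]>>CC[C@@:1]1(C2CC2)[C:9](C(F)F)=[N:6][S:3][O:2]1`. None has to be broken outright: C1-O2 drops to a single bond, and C9-N6 is drawn triple on the left and double on the right. A sceptic checks the drawing atom by atom. In `FC(F)[C:9]#[N+:6][S-:3]` the difluoromethyl group stands on C9, C9 is joined to N6 and N6 to S3, with a formal positive charge on N6 and a formal negative charge on S3. In `CC[C:1](=[O:2])C1CC1` C1 carries the double bond to O2, an ethyl group and a cyclopropyl group. In `CC[C@:1]1(C2CC2)[O:2][S:3][N:6]=[C:9]1C(F)F` C1 carries O2, C9 and both of those groups, O2 is joined to S3, and C9 keeps its difluoromethyl group. The formal charges on N6 and S3 are gone. The new ring has five members: two carbons, a nitrogen, a sulfur and an oxygen. So far this is bookkeeping from the drawing.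

The step drawn here, read from left to right, is a 1,3-dipolar cycloaddition of a nitrile sulfide to a carbonyl group. This way round is computed here as a rival to the other one; whether partners of these two kinds take it in an experiment is not said here.

Numbers come next, and each one has to show where it comes from. What follows is electronic energy at B3LYP-D3(BJ)/def2-SVP in the gas phase wherever nothing else is named, with each barrier counted from the complex of the two partners. By bond order is meant the Wiberg bond order in the IAO basis.

How far apart do C9 and C1 stand, and S3 and O2, at a point near the start of the stretch in which the bonds change? 3% into the stretch of the path in which the bonds change, the electronic energy at B3LYP-D3(BJ)/def2-SVP in the gas phase stands at 9.0 kcal/mol above the complex of the two partners; C9-C1 is 2.50 Å long (bond order 0.07), S3-O2 is 2.71 Å long (0.04). The path has a single stage.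

Where does the transition state for joining C9 to C1 and S3 to O2 lie? The transition state comes at 45% of the stretch of the path in which the bonds change. How far have the changes at C9, C1, S3 and O2 come there? Judged by how far the bond changes have come at the transition state, 39% on average (under 40% early, over 60% late), the transition state is early; the per cent of the stretch says where it lies on the way, which is another measure. How high is the barrier to joining those atoms, C9 to C1 and S3 to O2? The calculation gives a 19.4 kcal/mol barrier in electronic energy above the complex of the two partners at B3LYP-D3(BJ)/def2-SVP in the gas phase, with a 20.6 kcal/mol barrier in electronic energy above the complex of the two partners at ωB97M-V/def2-TZVP//B3LYP-D3(BJ)/def2-SVP in the gas phase beside it.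

Look again at C9-C1 and S3-O2: how long are they at the next point along the path? 49% into the stretch of the path in which the bonds change, the electronic energy at B3LYP-D3(BJ)/def2-SVP in the gas phase stands at 19.3 kcal/mol above the complex of the two partners; C9-C1 is 1.93 Å long (bond order 0.50), S3-O2 is 2.39 Å long (0.32). At 49% of that stretch the path is not yet at its end: the energy there lies 31.8 kcal/mol above the minimum at the product end of the path. The step comes out with a -12.5 kcal/mol reaction energy in electronic energy between the minima at the two ends of the path at B3LYP-D3(BJ)/def2-SVP in the gas phase. With the geometries unchanged, a better level, ωB97M-V/def2-TZVP, gives this step a reaction energy of -26.8 kcal/mol.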